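`Br[C:2]#[N+:4][O-:7].CC(C)N(C)[C:6]#[N:3]`

We have two bonds to make, C2-N3 and O7-C6, and we write the whole step on the board with its labels: `Br[C:2]#[N+:4][O-:7].CC(C)N(C)[C:6]#[N:3]>>CC(C)N(C)[c:6]1[o:7][n:4][c:2](Br)[n:3]1`. Let us read the left side slowly. In `[O-:7][N+:4]#[C:2]Br` the bromine sits on C2, a triple bond joins C2 to N4, and N4 carries O7, with the positive charge drawn on N4 and the negative charge on O7. In `CC(C)N(C)[C:6]#[N:3]` a triple bond joins C6 to N3, and C6 also bears an amine nitrogen with one methyl group and one isopropyl group. On the right stands `CC(C)N(C)[c:6]1[n:3][c:2](Br)[n:4][o:7]1`, a neutral ring of five atoms, running O7, N4, C2, N3, C6. The bromine stays on C2 and the amine nitrogen stays on C6. C2 and O7 are the two ends of the chain C2, N4, O7; N3 and C6 are the two atoms of the triple bond, so each end finds a partner and the ring closes. N4 stands between C2 and O7 in the ring, and N3 stands between C2 and C6. The ring keeps C2-N4, N4-O7 and N3-C6 as links between the same atoms.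

As drawn, from left to right, this step is a 1,3-dipolar cycloaddition of a nitrile oxide to a nitrile.

We fix our terms for what comes next. Unless something else is named, an energy here is an electronic energy at B3LYP-D3(BJ)/def2-SVP in the gas phase, and a barrier is counted from the complex of the two partners. The bond orders are of Wiberg's kind, in the IAO basis.

Now we look at the two pairs, C2 with N3 and O7 with C6. At 1% of the stretch of the path in which the bonds change the electronic energy at B3LYP-D3(BJ)/def2-SVP in the gas phase is 10.5 kcal/mol above the complex of the two partners, with C2-N3 at 2.33 Å (bond order 0.08), O7-C6 at 2.66 Å (0.05).

Where does the transition state lie? The transition state lies at 22% of the stretch of the path in which the bonds change. How far have the two forming bonds come there? The two forming bonds have made 18% of their change in bond order at the transition state, on average: by that measure (under 40% early, over 60% late) it is early; where it lies on the way, in per cent of the stretch, is another measure. And how high is this saddle point? The calculation finds a barrier in electronic energy above the complex of the two partners at B3LYP-D3(BJ)/def2-SVP in the gas phase that comes to 14.4 kcal/mol. Right beside it stands a barrier in electronic energy above the complex of the two partners at ωB97M-V/def2-TZVP//B3LYP-D3(BJ)/def2-SVP in the gas phase that comes to 16.8 kcal/mol.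

Back to C2-N3, with O7-C6 beside it. At 51% of the stretch of the path in which the bonds change the electronic energy at B3LYP-D3(BJ)/def2-SVP in the gas phase is 1.3 kcal/mol below the complex of the two partners, with C2-N3 at 1.60 Å (bond order 0.85), O7-C6 at 2.19 Å (0.39). At 51% of that stretch the path is not yet at its end: the energy there lies 60.3 kcal/mol above the minimum at the product end of the path. The whole step carries a -61.6 kcal/mol reaction energy in electronic energy between the minima at the two ends of the path at B3LYP-D3(BJ)/def2-SVP in the gas phase.

Do C2-N3 and O7-C6 change together or one after the other? Along the path O7-C6 lags behind C2-N3. Taking each bond by itself, C2-N3 reaches half of its change at 39% of the stretch of the path in which the bonds change, and O7-C6 reaches half of its change at 66% of that stretch. Along the path the bonds change in one stage.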